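Two reactions are compared here, and they differ in one group. Both diazo compounds meet the same alkyne, `C[C:8]#[C:3]C`, whose carbons C8 and C3 each bear a methyl group. In `CN(C)C(=O)[CH:2]=[N+:1]=[N-:9]` the diazo carbon C2 carries a dimethylcarbamoyl group, and in `CC=[N+]=[N-]` the same atom carries a methyl group. The dimethylcarbamoyl member is drawn as `CN(C)C(=O)[CH:2]=[N+:1]=[N-:9].C[C:8]#[C:3]C>>CN(C)C(=O)[C@@H:2]1[N:1]=[N:9][C:3](C)=[C:8]1C`. C2-C8 and N9-C3 form, and a ring of five atoms closes. C2 gains a bond in this step. The change in structure sits directly on a reacting atom, and the alkyne is common to both members.

From the structures alone, the forecaster assumed that the diazo compound would act as the electron-rich partner. It reasoned that the filled orbital of the dipole would meet the empty orbital of the triple bond. A methyl group would be a mild donor and would leave the diazo unit unconjugated and reactive. The forecaster argued that a carbonyl group on C2 would spread the negative charge of that carbon onto its oxygen. That delocalisation should stabilise the reactant and make it less nucleophilic. Bending C2 toward C8 should then give up part of the conjugation at a distortion price. The amide nitrogen should soften the pull of the carbonyl, but the forecaster judged the net effect on C2 to be withdrawing. The forecaster expected the methyl member to have the lower barrier and named a size for the gap.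

Here the level is ωB97M-V/def2-TZVP//B3LYP-D3(BJ)/def2-SVP in the gas phase, energies are told in electronic energy and a barrier is measured from the separated molecules, save where something else is named. On the order of the two members, the blind forecast that the methyl member would have the lower barrier holds: the barrier in electronic energy above the separated molecules at ωB97M-V/def2-TZVP//B3LYP-D3(BJ)/def2-SVP in the gas phase for the dimethylcarbamoyl member, 23.1 kcal/mol, is higher than that for the methyl member, 18.1 kcal/mol. The blind forecast of 3.5 kcal/mol for the gap by which the methyl member would lie below the other, both barriers taken in electronic energy above the separated molecules at ωB97M-V/def2-TZVP//B3LYP-D3(BJ)/def2-SVP in the gas phase, came out 1.5 kcal/mol too small, which counts as a hit. From one member to the other, the barrier in electronic energy above the separated molecules at ωB97M-V/def2-TZVP//B3LYP-D3(BJ)/def2-SVP in the gas phase of the dimethylcarbamoyl member lies 5.0 kcal/mol above that of the methyl member.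

The two transition states come next. By bond order is meant the Wiberg bond order in the IAO basis, by charge the IAO charge, at B3LYP-D3(BJ)/def2-SVP. The transition state is early in both members. The group stands on C2. The next bond to ask about is C2-C8. C2-C8 at the transition state of the dimethylcarbamoyl member, 2.23 Å, is shorter than that bond at the transition state of the methyl member, 2.28 Å. The other new bond joins N9 to C3. N9-C3 at the transition state of the methyl member, 2.33 Å, is longer than that bond at the transition state of the dimethylcarbamoyl member, 2.29 Å.

The charges start at the substituted carbon, where the charge on C2 at the transition state of the methyl member, -0.13 e, is more positive than that at the transition state of the dimethylcarbamoyl member, -0.18 e. N9 carries a charge of -0.12 e on N9 at the transition state of the methyl member, beside a charge of -0.10 e on N9 at the transition state of the dimethylcarbamoyl member. At the alkyne carbons, the two members are about the same in the charge on C8 and the charge on C3, all at the transition state.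

The step ends in the ring products, `CC1=C(C)[C@H](C(=O)N(C)C)N=N1` and `CC1=C(C)[C@H](C)N=N1`. For these two ends of the path, the reaction energy in electronic energy between the separate, relaxed molecules of the two sides at ωB97M-V/def2-TZVP//B3LYP-D3(BJ)/def2-SVP in the gas phase for the dimethylcarbamoyl member, -50.4 kcal/mol, is higher than that for the methyl member, -57.9 kcal/mol. One further pair of barriers remains. The barrier in electronic energy above the separated molecules at B3LYP-D3(BJ)/def2-SVP in the gas phase for the methyl member, 15.0 kcal/mol, is lower than that for the dimethylcarbamoyl member, 18.3 kcal/mol.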